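`CC1(N)[CH:2]2[N:7]=[N:9][C:5]12N`

Bonds first. C5-C2 breaks; that is the one bond lost outright. C5-N9 rises to a double bond and C2-N7 rises to a double bond, while N9-N7 drops to a single bond. Nothing new forms between atoms that were unbonded.

The labelled reaction, to keep the bookkeeping straight: `CC1(N)[CH:2]2[N:7]=[N:9][C:5]12N>>CC1(N)[CH:2]=[N:7][N:9]=[C:5]1N`. In the reactant `CC1(N)[CH:2]2[N:7]=[N:9][C:5]21N`, C2 and C5 are shared by two small fused rings. One ring holds C2, C5 and the quaternary carbon that carries the methyl and an amino group. The other ring holds C2, N7, N9 and C5. C5 carries the second amino group, C2 a hydrogen. Taking out the shared bond merges the two rings into a single five-membered ring, `CC1(N)[CH:2]=[N:7][N:9]=[C:5]1N`, in which the quaternary carbon sits between C2 and C5. At the saddle point the reacting atoms C2 and C5 form a ring of three atoms with the quaternary carbon, a spectator, while the bonds that change make up the larger ring of C2, N7, N9 and C5.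

Questions to myself. How high is the climb to that saddle point? How does the number move when the same structures are evaluated at the other levels? Where does the product end of the path lie?

Convention for everything below: the level is B3LYP-D3(BJ)/def2-SVP in the gas phase and the energies are given in electronic energy, unless something else is named; a barrier is counted from the minimum at the reactant end of the path.

Barriers, one level after another: keeping the structures of the saddle point and of the minima on both sides as B3LYP-D3(BJ)/def2-SVP gave them, the barrier in electronic energy above the minimum at the reactant end of the path in the gas phase is 11.2 kcal/mol at B3LYP-D3(BJ)/def2-SVP, 11.2 kcal/mol at B3LYP/def2-SVP and 13.4 kcal/mol at ωB97M-V/def2-TZVP.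

Reaction energies get their own paragraph. The calculation gives a reaction energy in electronic energy between the minima at the two ends of the path at B3LYP-D3(BJ)/def2-SVP in the gas phase that comes to -60.0 kcal/mol. Next comes a reaction energy in electronic energy between the minima at the two ends of the path at B3LYP/def2-SVP//B3LYP-D3(BJ)/def2-SVP in the gas phase that comes to -59.1 kcal/mol. The third value is a reaction energy in electronic energy between the minima at the two ends of the path at ωB97M-V/def2-TZVP//B3LYP-D3(BJ)/def2-SVP in the gas phase that comes to -56.7 kcal/mol.

Now the shifts of the barrier against the level of the geometries, same order. Going from B3LYP-D3(BJ)/def2-SVP to B3LYP/def2-SVP//B3LYP-D3(BJ)/def2-SVP, in electronic energy in the gas phase, moves the barrier, counted from the minimum at the reactant end of the path, by 0.1 kcal/mol, which counts as about the same. Going from B3LYP-D3(BJ)/def2-SVP to ωB97M-V/def2-TZVP//B3LYP-D3(BJ)/def2-SVP, in electronic energy in the gas phase, raises the barrier, counted from the minimum at the reactant end of the path, by 2.2 kcal/mol.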